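What could the forecaster see, and what stayed hidden from it? It had the drawn structures and the list of bonds that change. The drawing is `Brc1ccccc1[C:6]1=[CH:1][C:4](=[O:5])[C:9](=[O:8])[O:2]1>>Brc1ccccc1[C:6]([CH:1]=[C:4]=[O:5])=[O:2].[C-:9]#[O+:8]`. Energies, lengths and bond orders lay out of its sight.

Start with the drawing. The ring has five atoms: O2, C6, C1, C4 and C9. C9 carries O8, C4 carries O5, and C6 carries the bromophenyl group. C6 and C1 share the ring's double bond. Two bonds break, O2-C9 and C9-C4, and C9 leaves with O8 as carbon monoxide. In the open chain that stays behind, O2-C6 rises to a double bond, C1-C6 drops to a single bond, and C4-C1 rises to a double bond, while in the carbon monoxide C9-O8 rises to a triple bond.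

The step drawn here, read from left to right, is a loss of carbon monoxide from a furan-2,3-dione to an alpha-oxoketene.

The forecaster reasoned that C9-C4 would be weak because it joined two carbonyl carbons. Breaking it was expected to build the cumulated ketene directly, so this bond should stretch the further of the two. O2-C9 was expected to stretch less, because donation from the lone pairs of O2 should strengthen it. The forecaster reasoned that much of the cleavage would have to be paid for before carbon monoxide gained its stability. One bond should be advanced and the other only partly so, and the transition state was expected to sit central on the path.

What has to be known first is how far the two ring bonds have stretched. The path opens with an O2-C9 distance of 1.39 Å at the reactant end of the path and reaches an O2-C9 distance of 2.07 Å at the transition state. The forecast of 1.70 Å for O2-C9 came out 0.37 Å too short. The second ring bond opens with a C9-C4 distance of 1.55 Å at the reactant end of the path and reaches a C9-C4 distance of 2.06 Å at the transition state. The forecast of 2.05 Å for C9-C4 came out 0.01 Å too short, which counts as a hit.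

Distances leave open how much of each bond survives at the saddle point. For that question, the bond orders are of Wiberg's kind, in the IAO basis and the charges are IAO charges, at B3LYP-D3(BJ)/def2-SVP. The bond order of C9-C4 at the transition state, 0.37, is larger than that of O2-C9, 0.25. And the bonds that stay with the chain? The saddle point carries an O2-C6 bond order of 1.55 at the transition state, a C4-C1 bond order of 1.43 and a C1-C6 bond order of 1.22. The two carbonyl groups show an O5-C4 bond order of 1.95 and a C9-O8 bond order of 2.39.

How far has each breaking bond come? O2-C9 has covered 75% of the way to its product bond order, and C9-C4 has covered 57% of the way to its product bond order. On average the two breaking bonds stand at 66% of their change in bond order. The blind forecast that the transition state would be central does not hold: the saddle point is late. Along the path the bonds change in one stage, and along the path O2-C9 changes before C9-C4.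

And the charges on the two carbons that part? C9 opens with a charge of 0.47 e on C9 at the reactant end of the path and arrives at a charge of 0.28 e on C9 at the transition state. C4 opens with a charge of 0.29 e on C4 at the reactant end of the path and arrives at a charge of 0.42 e on C4 at the transition state.

The height of the path remains, and a height needs a reference. Unless the sentence names something else, read every energy as electronic energy at M06-2X/def2-TZVP on geometries from B3LYP-D3(BJ)/def2-SVP in the gas phase and every barrier as measured from the reactant at its lowest located minimum. The calculation assigns the step a reaction energy that comes to 14.4 kcal/mol in electronic energy between the separate, relaxed molecules of the two sides at M06-2X/def2-TZVP//B3LYP-D3(BJ)/def2-SVP in the gas phase. How much does the height of the saddle point depend on the method? The barrier in electronic energy above the reactant at its lowest located minimum in the gas phase, always with the saddle point and the minima on both sides as optimised at B3LYP-D3(BJ)/def2-SVP, comes to 28.8 kcal/mol at B3LYP-D3(BJ)/def2-SVP, 32.1 kcal/mol at PBE0-D3(BJ)/def2-TZVP, 27.8 kcal/mol at ωB97M-V/def2-TZVP, 29.4 kcal/mol at ωB97X-D/def2-TZVP and 29.1 kcal/mol at M06-2X/def2-TZVP. The blind forecast of 33.0 kcal/mol for the barrier in electronic energy above the reactant at its lowest located minimum at M06-2X/def2-TZVP//B3LYP-D3(BJ)/def2-SVP in the gas phase came out 3.9 kcal/mol too high.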